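`C[BH-:6](C)[N+:5](c1cccc(Cl)c1)=[CH2:3]>>C[B:6](C)[N:5](c1cccc(Cl)c1)[CH3:3]`

`C[BH-:6](C)[N+:5](c1ccco1)=[CH2:3]>>C[B:6](C)[N:5](c1ccco1)[CH3:3]`

The two reactions drawn here belong to one class: read from left to right, each is a hydride shift from boron to carbon in the Lewis adduct of a borane and an imine.

The one change between the two structures is the group on N5. The 3-chlorophenyl member has a benzene ring there, with chlorine at the ring's third position, counting the carbon bonded to N5 as the first. The 2-furyl member has a furan ring, five ring atoms with one oxygen, joined to N5 through the carbon next to that oxygen. Everything else in the drawings is the same. Each reactant has a boron, B6, carrying two methyl groups and the hydrogen H6, with a formal negative charge. B6 is bonded to N5, which has a formal positive charge and a double bond to the methylene carbon C3. In both reactions the H6-C3 bond forms, the B6-H6 bond breaks, and C3-N5 drops to a single bond. The changed group sits directly on N5, and N5 is bonded to C3 and to B6, the two atoms that H6 shifts between. Each product is neutral as drawn: B6 keeps its two methyl groups and its bond to N5, and N5 carries the ring and a new methyl group made up of C3 and the former H6.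

The kind of energy and the medium stay the same throughout: electronic energy, in the gas phase; a barrier means, for both members, the height above the reactant at its lowest located minimum; both levels use one set of geometries, optimised at B3LYP-D3(BJ)/def2-SVP; which barrier is the lower is said only for gaps over 1.0 kcal/mol.

At M06-2X/def2-TZVP the barrier is 25.3 kcal/mol for the 3-chlorophenyl member and 23.1 kcal/mol for the 2-furyl member: the 2-furyl member has the lower barrier, by 2.2 kcal/mol.

At ωB97M-V/def2-TZVP one finds a barrier of 24.9 kcal/mol for the 3-chlorophenyl member and of 22.3 kcal/mol for the 2-furyl member: the 2-furyl member has the lower barrier, by 2.6 kcal/mol.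

From M06-2X/def2-TZVP to ωB97M-V/def2-TZVP the 3-chlorophenyl member's barrier moves by -0.4 kcal/mol and the 2-furyl member's by -0.8 kcal/mol; the gap, the 2-furyl member's barrier less the 3-chlorophenyl member's, goes from -2.2 kcal/mol to -2.6 kcal/mol: a move of 0.4 kcal/mol.

Over 115 counted pairs, made of 80 reactions of this class, 0.5 kcal/mol is the median size of a barrier's move and 0.4 kcal/mol that of a gap's; eight of ten gaps move by 0.8 kcal/mol or less; counted over the 73 pairs whose gap is called at M06-2X/def2-TZVP: the same order at ωB97M-V/def2-TZVP in 70, the other order in none, too close to call in 3; this pair is one of those counted.

Should a further pair of this class come up, the gap at M06-2X/def2-TZVP carries over to ωB97M-V/def2-TZVP as it is, within 0.8 kcal/mol in eight cases of ten; the barriers themselves move somewhat further: 0.5 kcal/mol in the median against 0.4 kcal/mol, less than twice as far; what is counted is what the change of level does to a pair's gap, not the error of either level.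

The gap of this pair moves by 0.4 kcal/mol, which lies within the 0.8 kcal/mol that covers eight cases of ten; and the order stands: the lower barrier is the 2-furyl member's at M06-2X/def2-TZVP and at ωB97M-V/def2-TZVP.

How often such an estimate holds was counted on some computed cases of the class; for further cases it may hold less often.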